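The question is which bonds change in the step `N[C:4](O)=[CH2:8].C=C[NH:5][CH3:2]>>C=C[N:5]=[CH2:2].N[CH:4](O)[CH3:8]`, and how its barrier stands among those of its class. The bonds change in a ring of six atoms at the saddle point, which runs through C4, C8, H2, C2, N5 and H5 and closes back on C4. What changes in this step is this: two carbon-hydrogen bonds form, a carbon-hydrogen bond breaks, a hydrogen-nitrogen bond breaks, a carbon-nitrogen single bond becomes a double bond and a carbon-carbon double bond becomes a single bond; the class of this step holds steps that start from two molecules, taken from a public data set and computed anew, that share one pattern of such changes with it. In the steps of one class the same bonds change and the same ones share an atom; the members have at most 10 non-hydrogen atoms. One partner, `[CH2:8]=[C:4](N)O`, has C4 bearing an amino group and a hydroxyl group and doubly bonded to the methylene carbon C8. The other partner, `C=C[NH:5][CH3:2]`, has N5 bearing H5, a vinyl group and the methyl carbon C2, and H2 is one of the three hydrogens on C2. The hydrogens H5 and H2 pass from `C=C[NH:5][CH3:2]` to `[CH2:8]=[C:4](N)O`. H5-N5 breaks and the new bond C4-H5 forms on the carbon with the amino and hydroxyl groups. H2-C2 breaks and the new bond C8-H2 forms on the methylene end. C4-C8 drops to a single bond, and C2-N5 rises to a double bond. In `C=C[N:5]=[CH2:2]`, N5 now bears the vinyl group and the methylene carbon C2. In `[CH3:8][CH:4](N)O`, C4 now bears the amino group, the hydroxyl group, the former H5 and the methyl carbon C8. Both barriers count from the separated molecules, at B3LYP-D3(BJ)/def2-SVP in the gas phase, with geometries and harmonic frequencies of that level; in this class two molecules meet at the saddle point. The zero-point energy is the vibrational energy left at absolute zero; the saddle point's share less the starting point's is added to the electronic barrier. The electronic barrier of this step, 50.1 kcal/mol, becomes 47.0 kcal/mol with zero-point energy: the correction amounts to -3.1 kcal/mol. 51 of this class's steps give a median correction of -3.2 kcal/mol; their middle four fifths span -3.7 kcal/mol to -2.8 kcal/mol; the step told here lies inside that range. For a further step of the class: its electronic barrier less 3.2 kcal/mol, margin 0.5 kcal/mol: enough in at least four of five counted steps. Here: 46.9 kcal/mol with the median correction, 47.0 kcal/mol by the calculation: 0.1 kcal/mol apart, inside the margin. On the same geometries the more reliable ωB97M-V/def2-TZVP gives this step an electronic barrier of 62.5 kcal/mol.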